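One furan, one aldehyde, and two ways of joining them. Both paths start from the same pair of molecules, `C[c:7]1o[c:8](C)[cH:2][cH:5]1` and `CCOC[CH:9]=[O:6]`. The exo path is drawn as `C[c:7]1o[c:8](C)[cH:2][cH:5]1.CCOC[CH:9]=[O:6]>>CCOC[C@H:9]1[C@@:7]2(C)O[C@:8](C)([CH:2]=[CH:5]2)[O:6]1`, and the endo path ends at `CCOC[C@@H]1O[C@]2(C)C=C[C@@]1(C)O2`.

What differs between them? The new bonds do not: on each path C7-C9 forms and C8-O6 forms. The ring carbons C7 and C8 flank the ring oxygen and each carries a methyl group. The aldehyde carbon C9 carries the ethoxymethyl group and is double-bonded to O6. The drawn products show further change on both paths: C9-O6 drops to a single bond, C5-C2 rises to a double bond, and C7-C5 and C2-C8 drop to single bonds. At each transition state the reacting atoms C7, C9, O6, C8, C2 and C5 form a ring of six atoms. The two products carry the same atoms and the same connections and differ in configuration, and the paths go by the names exo and endo.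

That leaves several things to establish. Does either product lie below the starting molecules at all? How high is each barrier, measured from one common zero? Where do the two transition states differ, if they differ anywhere? Of the two new bonds, which has come further on each path?

Two definitions are needed for the answers. For the energies, here is the convention: the setting, unless another is named: electronic energy, ωB97M-V/def2-TZVP//B3LYP-D3(BJ)/def2-SVP, the gas phase, with a barrier measured from the separated molecules. For the structures, by bond order is meant the Wiberg bond order in the IAO basis, by charge the IAO charge, at B3LYP-D3(BJ)/def2-SVP.

Start with the end points. The exo path has a reaction energy of -2.6 kcal/mol in electronic energy between the separate, relaxed molecules of the two sides at ωB97M-V/def2-TZVP//B3LYP-D3(BJ)/def2-SVP in the gas phase on the exo path. The endo path has a reaction energy of -3.6 kcal/mol in electronic energy between the separate, relaxed molecules of the two sides at ωB97M-V/def2-TZVP//B3LYP-D3(BJ)/def2-SVP in the gas phase on the endo path. Those figures describe the two ends alone, and the height of the climb between them is a separate question.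

What, then, do the two barriers come to from the shared zero? In the calculation, going from the exo path to the endo path lowers the barrier in electronic energy above the separated molecules at ωB97M-V/def2-TZVP//B3LYP-D3(BJ)/def2-SVP in the gas phase by 3.9 kcal/mol, from 22.2 kcal/mol to 18.3 kcal/mol. With both barriers on the table, the endo path is favoured over the exo path, of the paths computed.

A sceptic now wants to look inside the transition states, starting with the forming bonds and the charges on the atoms that carry them. Here the optimised structures give this comparison: the two paths are about the same in the C7-C9 distance, the C8-O6 distance, the charge on C7, the charge on C8, the charge on C9 and the charge on O6, all at the transition state.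

Where on each path does the saddle point stand? In the computed profiles, the transition state is central in both paths.

Next comes the balance between the new bonds, one path at a time. On the exo path, C7-C9 is further along than C8-O6 at the exo transition state. On the endo path, C7-C9 is further along than C8-O6 at the endo transition state.

One check remains: how much of this hangs on the method used for the energies? With the method of the geometries, the barrier in electronic energy above the separated molecules at B3LYP-D3(BJ)/def2-SVP in the gas phase on the endo path, 16.2 kcal/mol, is lower than that on the exo path, 19.7 kcal/mol.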